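`[H]/[N:2]=[CH:9]/[CH:3](ON)[CH:1]=O`

Four atoms make up the ring in which the bonds change at the saddle point: C1, C3, C9 and N2. The reactant `[H]/[N:2]=[CH:9]/[CH:3](ON)[CH:1]=O` carries a formyl group, whose carbon is C1, on C3. The same carbon C3 bears the aminooxy group and is joined to C9, the carbon of an imine whose nitrogen is N2. In the product `NO/[CH:3]=[CH:9]\[NH:2][CH:1]=O` the formyl group stands on nitrogen. Reading one drawing against the other, N2-C1 forms and C1-C3 breaks, while C3-C9 rises to a double bond and N2-C9 drops to a single bond. The step is thus a shift of the formyl carbon from C3 to N2, across C9, and the aminooxy group remains on C3 throughout.

The saddle point and the minima on both sides were optimised at B3LYP-D3(BJ)/def2-SVP in the gas phase; every other level discussed below is a single point on those structures. Two questions are then open. How high is the barrier of this formyl shift? And by how much does the number depend on the level at which the energy is evaluated?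

A convention comes before any value: unless something else is named, an energy here is an electronic energy at B3LYP-D3(BJ)/def2-SVP in the gas phase, and a barrier is counted from the minimum at the reactant end of the path.

The shifts are taken before the barriers. When the same hybrid is applied with its dispersion term removed, going from B3LYP-D3(BJ)/def2-SVP to B3LYP/def2-SVP//B3LYP-D3(BJ)/def2-SVP, in electronic energy in the gas phase, moves the barrier, counted from the minimum at the reactant end of the path, by 0.1 kcal/mol, which counts as about the same. For the third level considered, the calculation finds that going from B3LYP-D3(BJ)/def2-SVP to ωB97M-V/def2-TZVP//B3LYP-D3(BJ)/def2-SVP, in electronic energy in the gas phase, raises the barrier, counted from the minimum at the reactant end of the path, by 4.8 kcal/mol. What is shown here concerns these levels and this one saddle point, and nothing beyond them.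

As for the barriers themselves, in the same order of levels, with the saddle point and the minima on both sides kept as optimised at B3LYP-D3(BJ)/def2-SVP, the barrier in electronic energy above the minimum at the reactant end of the path in the gas phase comes to 53.5 kcal/mol at B3LYP-D3(BJ)/def2-SVP, 53.6 kcal/mol at B3LYP/def2-SVP and 58.3 kcal/mol at ωB97M-V/def2-TZVP.

The energy of the reaction is a separate matter, and the minima at the two ends of the path decide it. At the level of the optimisation the formyl shift has a reaction energy of -20.4 kcal/mol in electronic energy between the minima at the two ends of the path at B3LYP-D3(BJ)/def2-SVP in the gas phase. The single points on the same minima yield a reaction energy of -21.0 kcal/mol in electronic energy between the minima at the two ends of the path at B3LYP/def2-SVP//B3LYP-D3(BJ)/def2-SVP in the gas phase, and then a reaction energy of -15.2 kcal/mol in electronic energy between the minima at the two ends of the path at ωB97M-V/def2-TZVP//B3LYP-D3(BJ)/def2-SVP in the gas phase.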